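Study notes on one step: `c12c(cc[nH]2)cc(-c2ncc(cc2)[CH:6]=[O:8])cc1.C1CC[N:10](/[CH:9]=[CH:11]/C)[C@@H]1[C:4](=O)[OH:7]>>[nH]1c2ccc(cc2cc1)-c1ncc(cc1)[C@H:6]([C@@H:11](C)/[CH:9]=[N+:10]1/CCC[C@H]1[C:4](=O)[O-:7])[OH:8]`.

The forecaster thought of the carboxylic acid on the proline unit as an internal acid. It reasoned that C11 would attack C6 while H7 moved from O7 to O8. The forecaster judged that the pyridine ring would make C6 more electrophilic. The forecaster argued that the iminium carboxylate product would make charge separation costly in the gas phase. It expected the proton transfer to accompany carbon-carbon bond formation, and it thought this internal neutralisation would hold the barrier down. The forecaster assumed that tightening of the cyclic arrangement would add something in free energy, since the partners would be associated beforehand. The forecaster reasoned that C6-C11 would be well advanced but long at the saddle point, since the zwitterion would lack early stabilisation in the gas phase. It expected the proton to be well along too, pulled from the acid by the strongly basic developing alkoxide.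

The change drawn is an addition of a proline enamine to an aldehyde.

As drawn, C6-C11 and O8-H7 form and H7-O7 breaks. C9-C11 turns into a single bond, N10-C9 becomes double and O8-C6 becomes single. In the product N10 carries a positive charge and O7 a negative one.

Behind the energies and geometries stands OrbMol v2, a neural network potential. Counting starts at the complex of the two partners, with gas-phase free energy (298 K, 1 atm, low modes treated after Grimme).

This step has a 21.0 kcal/mol barrier. The blind guess of 14.0 kcal/mol for the barrier came out 7.0 kcal/mol too low. For the step as a whole there is a reaction energy that comes to 7.4 kcal/mol from one end of the path to the other. The start is one located arrangement of the partners, in one conformer, which need not be the lowest.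

Now the new carbon-carbon bond. The computed structure has C6-C11 at 1.93 Å at the saddle point. The forecast of 1.90 Å for C6-C11 lay 0.03 Å too short. Beside it stands C6-C11 at 1.55 Å in the path's last minimum.

GFN2-xTB supplied the bond orders, of Wiberg's kind. Those orders give C6-C11 with a bond order of 0.46 in the transition structure. On the enamine side the computed structure carries C9-C11 with a bond order of 1.33 and N10-C9 with a bond order of 1.44. At the aldehyde oxygen there is O8-C6 with a bond order of 1.35, and at the carboxyl group O7-C4 with a bond order of 1.29. The two bonds of the proton carry H7-O7 with a bond order of 0.56 and O8-H7 with a bond order of 0.27.

Now the proton in lengths. On the side of O7 the computation yields H7-O7 at 0.98 Å at the start of the path and H7-O7 at 1.09 Å in the transition state. On the side of O8 there is O8-H7 at 0.99 Å at the end of the path, and beside it stands O8-H7 at 1.33 Å at the saddle. The forecast of 1.25 Å for O8-H7 came out 0.08 Å too short. The potential stands in for ωB97M-V in def2-TZVPD. A shift fitted to DFT on like steps lowered the energy of the saddle point by three tenths of a kcal/mol.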